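As drawn in `F[Si:3](F)(F)[CH2:7]/[CH:1]=[CH:2]/c1ccccc1>>F[Si:3](F)(F)[C@H:2](c1ccccc1)[CH:1]=[CH2:7]`, a silicon atom, Si3, with three fluorines on it, stands at one end of a three-carbon chain, and a phenyl ring stands at the other. In the reactant, Si3 is bonded to C7, a methylene carbon that carries two hydrogens and is joined to C1. C1 bears one hydrogen and is double-bonded to C2. C2 bears one hydrogen and the phenyl ring, and the silicon-bearing methylene and the phenyl ring are drawn trans across the double bond. The reactant is a neutral molecule, its phenyl ring is its one ring, and the product is an isomer of it. The silicon moves along the chain from C7 to C2: Si3-C2 forms and Si3-C7 breaks in the same step. C7-C1 rises to a double bond and C1-C2 drops to a single bond. The product has a terminal methylene at C7, and C2 now bears silicon beside the phenyl ring and its hydrogen, with its configuration drawn as a defined stereocentre.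

This reaction's class has a card (a summary in numbers, counted over reactions of one class), which rests on 34 reactions of our own computing; each is, as drawn, a 1,3-silyl shift of an allylsilane; without exception they start from an allylsilane with an (E) group at position 3 and three fluorines on silicon. At ωB97M-V/def2-TZVP//B3LYP-D3(BJ)/def2-SVP in the gas phase, all energies are electronic; a barrier counts from the minimum at the reactant end of the path. On the card the middle eight tenths of the barriers run from 44.6 kcal/mol to 50.2 kcal/mol, around a median of 47.0 kcal/mol. With each member left out in turn, the median of the others misses its barrier by 1.5 kcal/mol on the mean and comes within two kcal/mol for 71% of them. Without this reaction in the count the card's median, its estimate, is 47.0 kcal/mol. Calculated, this reaction's barrier is 47.2 kcal/mol. Against the card's middle eight tenths this barrier lies inside the span. By 0.2 kcal/mol the estimate is too low: a miss smaller than the card's mean error, 1.5 kcal/mol. At the saddle point, in eight of ten of the card's reactions Si3-C2 measures between 2.14 Å and 2.20 Å; the card's estimate is 2.18 Å, the calculated length 2.18 Å; in eight of ten of the card's reactions Si3-C7 measures between 2.15 Å and 2.23 Å; the card's estimate is 2.21 Å, the calculated length 2.22 Å.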